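`CC(C)[C:3]1=[C:8](C(F)(F)F)[CH2:1][S:5](=O)(=O)[CH2:9]1>>CC(C)[C:3]([C:8](C(F)(F)F)=[CH2:1])=[CH2:9].O=[S:5]=O`

`COC(=O)[C:3]1=[C:8](C(F)(F)F)[CH2:1][S:5](=O)(=O)[CH2:9]1>>COC(=O)[C:3]([C:8](C(F)(F)F)=[CH2:1])=[CH2:9].O=[S:5]=O`

One class holds both reactions shown: taken from left to right as drawn, either one is a cheletropic loss of sulfur dioxide from a 3-sulfolene to a diene.

C3 bears an isopropyl group in the isopropyl member and a methoxycarbonyl group in the methoxycarbonyl member, and that is the single change between the two structures. On the left-hand side of each reaction stands one molecule with a five-membered ring. The ring runs from C1 through S5 and C9 to C3 and C8, and C8 closes it back to C1; S5 carries two oxygen atoms, and C3 and C8 share a double bond. On the right-hand side stand two molecules: sulfur dioxide, which holds S5, and an open-chain diene, which holds the four carbon atoms C1, C8, C3 and C9. Two bonds of the left-hand side are gone, C1-S5 and C9-S5, and the ring is gone with them. C1-C8 rises to a double bond, C3-C9 rises to a double bond, and C8-C3 drops to a single bond. The changed group stands directly on an atom whose bonds change, on either side of the reaction: C3 is an end of both C8-C3 and C3-C9. On the left-hand side, C3 is a ring atom next to C9, which holds one of the two bonds to S5. On the right-hand side, C3 is an inner carbon of the diene, between C8 and the methylene end C9.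

Gas phase and electronic energy are common to the four reaction energies; both reaction energies are defined alike: the difference between the separate, relaxed molecules of the two sides, with the left-hand side subtracted; reaction energies are ranked with their signs, the more negative being the lower, and not ranked at 1.0 kcal/mol or less apart; the structures of reactants and products were optimised once, at B3LYP-D3(BJ)/def2-SVP, and both levels use them.

The isopropyl member's reaction energy at M06-2X/def2-TZVP amounts to 17.9 kcal/mol, the methoxycarbonyl member's to 14.0 kcal/mol: the methoxycarbonyl member is lower in reaction energy by 3.9 kcal/mol.

Taken at ωB97M-V/def2-TZVP, the reaction energy is 18.8 kcal/mol in the isopropyl member's case and 14.4 kcal/mol in the methoxycarbonyl member's: the methoxycarbonyl member is lower in reaction energy by 4.4 kcal/mol.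

Run the methoxycarbonyl member's reaction forwards and the isopropyl member's backwards, on paper: the energy of that exchange is the methoxycarbonyl member's reaction energy less the isopropyl member's.

On going from M06-2X/def2-TZVP to ωB97M-V/def2-TZVP the reaction energy of the isopropyl member shifts by +0.9 kcal/mol, the one of the methoxycarbonyl member by +0.4 kcal/mol; that takes the difference from -3.9 kcal/mol to -4.4 kcal/mol: a change of 0.5 kcal/mol.

For 397 pairs from 293 reactions of the class, a reaction energy shifts by 0.9 kcal/mol in the median, a difference by 0.2 kcal/mol (sizes only); eight in ten differences change by 0.5 kcal/mol at most; for the 300 pairs that can be ranked at M06-2X/def2-TZVP, the ranking at ωB97M-V/def2-TZVP is the same in 285, reversed in none and too close to call in 15; this pair was itself counted.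

For a pair of the class that was not counted, take the difference as it stands at M06-2X/def2-TZVP and use that value at ωB97M-V/def2-TZVP: eight pairs out of ten stay within 0.5 kcal/mol; the ranking is kept in 285 of 300 ranked pairs; the 0.2 kcal/mol of a difference compares with 0.9 kcal/mol for a reaction energy on its own: at least double; the accuracy of either level is not what these counts test.

Held against that rule, this pair's difference changes by 0.5 kcal/mol, within the rule's 0.5 kcal/mol; and the methoxycarbonyl member keeps the lower reaction energy from M06-2X/def2-TZVP to ωB97M-V/def2-TZVP.

How often such an estimate holds was counted on some computed cases of the class; for further cases it may hold less often.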